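I start at the reactant end, with every bond still as drawn. The molecule is `C=N[N@+:8]1(C)[N-:2][N:3]1C`. I read it atom by atom. There is a ring of three nitrogens: N8, N2 and N3. N8 bears the formal positive charge. It carries a methyl group, and it also carries the nitrogen of the methylene imine unit. N2 bears the formal negative charge and has nothing outside the ring. N3 carries a methyl group of its own.

Now the other end. The product is `C=N[N:8](C)/[N:2]=[N:3]/C`. The ring is gone. N8 is a neutral nitrogen that still holds its methyl group and the imine nitrogen. It is still bonded to N2. N2 and N3 are now drawn with a double bond between them. The formal charges have vanished.

I list what has to change. N8-N3 breaks. N2-N3 rises to a double bond. The link between N8 and N2 stays a single bond in both drawings. That is the whole inventory: one ring bond is lost and one ring bond gains order.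

I write down my questions and leave them open. How long is the breaking bond where the bond changes set in? What does the energy look like there? Where on the path does the transition state lie? How high is the barrier? Does the path have one stage or several? Where does the breaking bond pass the midpoint of its change? And where is the energy near the product end of the stretch?

I need two conventions to walk the path. For anything I say about how strongly two atoms are held, bond orders are Wiberg bond orders in the IAO basis. For the energies, the level is B3LYP-D3(BJ)/def2-SVP in the gas phase and the energies are given in electronic energy, unless something else is named; a barrier is counted from the minimum at the reactant end of the path.

I step onto the path and watch the distance between N8 and N3. In the calculation, at 2% of the stretch of the path in which the bonds change the electronic energy at B3LYP-D3(BJ)/def2-SVP in the gas phase is 2.9 kcal/mol above the minimum at the reactant end of the path, with N8-N3 at 1.50 Å (bond order 0.84).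

Next I ask about the shape of the path. Along the path the bonds change in one stage. That settles how I keep reading: I stay with the one ring bond that opens.

Now the top. Where is it? The transition state lies at 42% of the stretch of the path in which the bonds change. As for its character, judged by how far the bond changes have come, the transition state is early.

How high is it? The computed path has a barrier in electronic energy above the minimum at the reactant end of the path at B3LYP-D3(BJ)/def2-SVP in the gas phase that comes to 5.8 kcal/mol. The single-point energies on the same geometries give a barrier in electronic energy above the minimum at the reactant end of the path at ωB97M-V/def2-TZVP//B3LYP-D3(BJ)/def2-SVP in the gas phase that comes to 9.4 kcal/mol.

I go on past the top and keep my eye on the opening ring bond. Where is its midpoint? N8-N3 reaches half of its change at 55% of the stretch of the path in which the bonds change.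

One look remains, near the product end of the stretch. What is left of the ring bond there, and where does the energy stand? The computed answer is that at 79% of the stretch of the path in which the bonds change the electronic energy at B3LYP-D3(BJ)/def2-SVP in the gas phase is 1.4 kcal/mol below the minimum at the reactant end of the path, with N8-N3 at 1.84 Å (bond order 0.30).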